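At first sight of the two structures, the forecaster thought of silicon as the key atom. The drawn reaction is `C[C:1](=[O:8])[N:2](c1cccc(Cl)c1)[SiH3:9]>>C/[C:1]([O:8][SiH3:9])=[N:2]\c1cccc(Cl)c1`. The step drawn here, read from left to right, is a 1,3-shift of a silyl group from nitrogen to oxygen. On the left, Si9 is bonded to N2, which also bears C1 and an aryl ring with a chlorine in the meta position. C1 carries a methyl group and a double bond to O8. On the right, Si9 is bonded to O8, and N2 is joined to C1 by a double bond. Si9-O8 forms and Si9-N2 breaks, while C1-O8 drops to a single bond and N2-C1 rises to a double bond.

The forecaster pictured one concerted migration through a ring of silicon, nitrogen, carbon and oxygen. The forecaster reasoned that a large silicon willing to expand its coordination should be shared about equally between the nitrogen it leaves and the oxygen it gains. The forecaster assumed that the amide, being partly delocalized already, would pay relatively little to reorganize its carbon-oxygen and carbon-nitrogen bonds. The main cost should come from the cyclic arrangement and from losing part of the silicon-nitrogen bonding before the silicon-oxygen bonding is complete. The forecaster judged that these costs would determine the barrier. The forecaster also reasoned that the bond being broken and the bond being formed should be of similar strength (a mistaken premise, as silicon-oxygen bonds are as a rule markedly stronger than silicon-nitrogen bonds) and involve the same silicon, so the transition state should be nearly symmetric. Such symmetry would place the transition state centrally along the path.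

The optimised saddle point has a single imaginary frequency of 275i cm-1. The breaking bond begins with an Si9-N2 distance of 1.80 Å at the reactant end of the path. The saddle point then has an Si9-N2 distance of 2.04 Å at the transition state. The forecast of 2.05 Å for Si9-N2 was 0.01 Å too long, which counts as a hit. The product end of the path has an Si9-O8 distance of 1.72 Å at the product end of the path. At the saddle point the calculation places an Si9-O8 distance of 1.94 Å at the transition state. On the forming side, the forecast of 2.00 Å for Si9-O8 was 0.06 Å too long, which counts as a hit.

Bond orders are Wiberg bond orders in the IAO basis and charges are IAO charges, at B3LYP-D3(BJ)/def2-SVP. Around silicon the calculation finds a bond order of 0.44 for Si9-O8 at the transition state beside a bond order of 0.46 for Si9-N2. The link from N2 through C1 to O8 has a bond order of 1.47 for N2-C1 and a bond order of 1.33 for C1-O8. The nitrogen end of the shift begins with a charge of -0.44 e on N2 at the reactant end of the path and reaches a charge of -0.34 e on N2 at the transition state. The oxygen end begins with a charge of -0.47 e on O8 at the reactant end of the path and reaches a charge of -0.51 e on O8 at the transition state. Silicon itself goes from a charge of 0.75 e on Si9 at the reactant end of the path to a charge of 0.78 e on Si9 at the transition state. Si9-O8 has covered 58% of the way to its product bond order, and Si9-N2 has covered 46% of the way to its product bond order. Of the stretching of the two forming and breaking bonds in the imaginary mode, Si9-O8 makes up 56%. On average the two forming and breaking bonds stand at 52% of their change in bond order at the transition state, with a synchronicity of 0.88 at the transition state. The blind forecast that the transition state would be central holds: this is a central transition state.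

Energies come next. The level is ωB97M-V/def2-TZVP//B3LYP-D3(BJ)/def2-SVP in the gas phase and the energies are given in free energy (harmonic, 1 M), unless something else is named; a barrier is counted from the reactant at its lowest located minimum. The two sides of the shift are separated by a 2.1 kcal/mol reaction energy in free energy (harmonic, 1 M) between the separate, relaxed molecules of the two sides at ωB97M-V/def2-TZVP//B3LYP-D3(BJ)/def2-SVP in the gas phase. The remaining quantity is the climb itself, a barrier in free energy (harmonic, 1 M) above the reactant at its lowest located minimum at ωB97M-V/def2-TZVP//B3LYP-D3(BJ)/def2-SVP in the gas phase that comes to 12.3 kcal/mol. The blind forecast of 24.0 kcal/mol for the barrier in free energy (harmonic, 1 M) above the reactant at its lowest located minimum at ωB97M-V/def2-TZVP//B3LYP-D3(BJ)/def2-SVP in the gas phase was 11.7 kcal/mol too high.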